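The step as drawn is `c1(Cl)c[c:1]([Cl:2])nc(SCc2ccccc2)n1.c1[c:7]([O-:3])cccc1>>[Cl-:2].n1c(Cl)c[c:1](nc1SCc1ccccc1)[O:3][c:7]1ccccc1`.

The substrate is built on a six-membered ring of four carbons and two nitrogens. C1 is one of these ring carbons and carries Cl2. A ring nitrogen stands on one side of C1, and a ring carbon bearing hydrogen stands on the other. The next ring carbon carries a chlorine of its own. The ring carbon between the two nitrogens carries a sulfur atom, and that sulfur bears a benzyl group. In the phenoxide, O3 has the negative charge and is bonded to C7 of a benzene ring.

The change drawn is an attack of an anion on a halogen-bearing aromatic carbon.

Which bonds have to change? Comparing the two sides of the drawing, C1-O3 is the new bond, and Cl2-C1 breaks. On the product side, C1 carries a phenoxy group and the chlorine is a chloride ion.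

How long are these two bonds at the transition state? The computation gives Cl2-C1 of length 1.73 Å at the path's reactant end. The optimised saddle point shows C1-O3 of length 1.94 Å and Cl2-C1 at 1.76 Å at the saddle point. For comparison, the computed structure of the product has C1-O3 measuring 1.35 Å at the path's product end.

What do the bond orders say about the same structure? In what follows, bond orders (Wiberg) and charges stem from GFN2-xTB. The saddle point carries C1-O3 with a bond order of 0.37 in the transition state, beside Cl2-C1 with a bond order of 0.93 and C7-O3 with a bond order of 1.23.

Which partner gives electrons to the other? The phenoxide has given up charge at the saddle point, and the substrate has taken up charge at the transition state.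

How large is the barrier? The origin of both geometries and energies is the neural network potential OrbMol v2. Throughout, the scale is gas-phase electronic energy, from the complex of the two partners, save where noted. For this step the calculation finds a 4.6 kcal/mol barrier. One initial conformer lies behind the barrier.

And where do the products lie? The computed step has a -21.4 kcal/mol reaction energy, from the first minimum to the last, with the products together as one complex. The potential was built to copy ωB97M-V/def2-TZVPD. The energy of the saddle point was lowered by three tenths of a kcal/mol, to match DFT on steps of this kind.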